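The nitrone `C=C/[CH:2]=[N+:4](/C)[O-:8]` carries a vinyl group and a hydrogen on its carbon C2, a methyl group on the nitrogen N4 and a formal negative charge on the oxygen O8. The alkene `CS(=O)(=O)[C:1](C)=[CH2:9]` has two unlike ends: C1 bears a methyl group and a methylsulfonyl group, while C9 is a bare methylene end. The nitrone offers C2 and O8 as its two termini, the alkene offers C1 and C9, and two new bonds close a ring of five atoms.

Two pairings are possible. In one, C2-C9 and O8-C1 form, and the substituted alkene carbon ends up bound to oxygen: `C=C/[CH:2]=[N+:4](/C)[O-:8].CS(=O)(=O)[C:1](C)=[CH2:9]>>C=C[C@H:2]1[N:4](C)[O:8][C@@:1](C)(S(C)(=O)=O)[CH2:9]1`. In the other, C2-C1 and O8-C9 form, and that same alkene carbon ends up bound to carbon: `C=C/[CH:2]=[N+:4](/C)[O-:8].CS(=O)(=O)[C:1](C)=[CH2:9]>>C=C[C@H:2]1[N:4](C)[O:8][CH2:9][C@:1]1(C)S(C)(=O)=O`. In both pairings C2-N4 drops to a single bond, and C1-C9 drops to a single bond. Each pairing comes in an endo and an exo shape, named by the methylsulfonyl group. That makes four paths: the exo substituted carbon at oxygen path, the endo substituted carbon at carbon path, the exo substituted carbon at carbon path and the endo substituted carbon at oxygen path.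

From the structures one would expect the substituted dipole end C2 to bond to the bare methylene C9, and one would expect the small oxygen O8 to reach C1. The forecaster reasoned that a bond between C2 and a carbon already bearing two groups would be costly. The forecaster expected that both paths with the substituted carbon at carbon would lie above the two with the substituted carbon at oxygen. The forecaster judged that the methylsulfonyl group would offer too little on the endo side to repay its size. The forecaster expected that the exo shape would lie below the endo shape in each pair.

The level is ωB97M-V/def2-TZVP//B3LYP-D3(BJ)/def2-SVP in the gas phase, the energies are given in electronic energy and a barrier is counted from the separated molecules, unless something else is named. The blind forecast that the barriers would rise in the order the exo substituted carbon at oxygen path, the endo substituted carbon at oxygen path, the exo substituted carbon at carbon path and the endo substituted carbon at carbon path does not hold: in rising order of the barrier in electronic energy above the separated molecules at ωB97M-V/def2-TZVP//B3LYP-D3(BJ)/def2-SVP in the gas phase: the endo substituted carbon at carbon path, 7.7 kcal/mol; the endo substituted carbon at oxygen path, 9.2 kcal/mol; the exo substituted carbon at oxygen path, 11.6 kcal/mol; the exo substituted carbon at carbon path, 14.5 kcal/mol.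

The transition states show how the bonds stand at that point. In all four the reacting atoms form a ring of five atoms. Bond orders are Wiberg bond orders in the IAO basis, at B3LYP-D3(BJ)/def2-SVP. For the pairing that joins O8 to C1, the optimised structures have C2-C9 at 2.12 Å and O8-C1 at 2.05 Å at the transition state of the exo substituted carbon at oxygen path, beside C2-C9 at 2.08 Å and O8-C1 at 2.07 Å at the transition state of the endo substituted carbon at oxygen path. On average the two forming bonds stand at 42% of their change in bond order at the transition state of the exo substituted carbon at oxygen path, and on average the two forming bonds stand at 42% of their change in bond order at the transition state of the endo substituted carbon at oxygen path. For the pairing that joins O8 to C9, the distances are C2-C1 at 2.38 Å and O8-C9 at 1.76 Å at the transition state of the endo substituted carbon at carbon path, beside C2-C1 at 2.28 Å and O8-C9 at 1.85 Å at the transition state of the exo substituted carbon at carbon path. On average the two forming bonds stand at 45% of their change in bond order at the transition state of the endo substituted carbon at carbon path, and on average the two forming bonds stand at 46% of their change in bond order at the transition state of the exo substituted carbon at carbon path. O8-C9 is further along than C2-C1 at the transition state of the endo substituted carbon at carbon path. The position along the path comes next: the transition state is central in all four paths. A single scale sets the four paths side by side here: in rising order of the synchronicity at the transition state: the endo substituted carbon at carbon path, 0.71; the exo substituted carbon at carbon path, 0.82; the endo substituted carbon at oxygen path, 0.88, and the exo substituted carbon at oxygen path, 0.91, about the same.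

The two endo paths now stand against each other. The endo substituted carbon at carbon path is favoured over the endo substituted carbon at oxygen path, of the paths computed, and the barrier in electronic energy above the separated molecules at ωB97M-V/def2-TZVP//B3LYP-D3(BJ)/def2-SVP in the gas phase of the endo substituted carbon at carbon path lies 1.5 kcal/mol below that of the endo substituted carbon at oxygen path. The exo paths enter the same comparison. The barrier in electronic energy above the separated molecules at ωB97M-V/def2-TZVP//B3LYP-D3(BJ)/def2-SVP in the gas phase of the endo substituted carbon at carbon path lies 3.9 kcal/mol below that of the exo substituted carbon at oxygen path. The barrier in electronic energy above the separated molecules at ωB97M-V/def2-TZVP//B3LYP-D3(BJ)/def2-SVP in the gas phase of the exo substituted carbon at carbon path lies 6.8 kcal/mol above that of the endo substituted carbon at carbon path.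

The levels tried differ on the size of the gap between the endo paths. The calculation also gives a barrier on the endo substituted carbon at carbon path of 1.8 kcal/mol in electronic energy above the separated molecules at B3LYP-D3(BJ)/def2-SVP in the gas phase. Next to it stands a barrier on the endo substituted carbon at oxygen path of 2.5 kcal/mol in electronic energy above the separated molecules at B3LYP-D3(BJ)/def2-SVP in the gas phase.

Turning to the products of the four paths, in rising order of the reaction energy in electronic energy between the separate, relaxed molecules of the two sides at ωB97M-V/def2-TZVP//B3LYP-D3(BJ)/def2-SVP in the gas phase: the endo substituted carbon at oxygen path, -34.2 kcal/mol, and the exo substituted carbon at oxygen path, -33.8 kcal/mol, about the same; the endo substituted carbon at carbon path, -30.9 kcal/mol; the exo substituted carbon at carbon path, -28.9 kcal/mol. Does the reaction energy go along with the barrier here? Among the four paths, in three of the five pairs that differ in both, the lower barrier in electronic energy above the separated molecules at ωB97M-V/def2-TZVP//B3LYP-D3(BJ)/def2-SVP in the gas phase goes with the lower reaction energy between the separate, relaxed molecules of the two sides, in the other two with the higher: the two do not go one way together; in one further pair the barrier differs though the reaction energy does not.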